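Two bonds have to be made and one broken in `C[C:7](=O)[N:4](C)C[C:5](N)=[O:8]>>C[C:7](=O)[O:8][C:5]1(N)C[N:4]1C`: N4-C5 forms, C7-O8 forms, and N4-C7 breaks. A class means here the same pattern of bonds that form, break or change their order, between the same elements; its members are steps of two public data sets, computed anew.

What is the reactant? It is an open chain with two amide groups and no ring. N4 is a tertiary amide nitrogen: it bears a methyl group, the acetyl carbon C7 and a methylene carbon. That methylene carbon links N4 to C5, the carbonyl carbon of a primary amide. C5 also bears an amino group and the double-bonded oxygen O8. C7 bears a methyl group and a carbonyl oxygen of its own.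

Which atoms take part in the change? There are four of them, two from each amide group. N4 and C7 are joined in the reactant by the bond that breaks. C5 and O8 are joined by a double bond, and C5-O8 drops to a single bond.

What do the reacting atoms form at the saddle point? N4, C5, O8 and C7 form a ring of four atoms there.

What is new in the product? It has a ring of three atoms: N4, C5 and the methylene carbon. N4 is now a ring nitrogen that bears the methyl group. O8 now bridges C5 and C7, as the single-bonded oxygen of an acetate ester. C5 now has four single bonds, to N4, O8, the methylene carbon and the amino group. Neither structure has a formal charge.

On geometries from B3LYP-D3(BJ)/def2-SVP throughout: electronic energies in the gas phase, with barriers from the minimum at the reactant end of the path. This step's barrier is 70.8 kcal/mol at B3LYP/def2-SVP and 70.9 kcal/mol at B3LYP-D3(BJ)/def2-SVP: it moves by +0.1 kcal/mol. For that change the class's median is -0.3 kcal/mol over 96 steps computed alike; eight of ten lie between -1.0 kcal/mol and +0.2 kcal/mol; this step lies inside that span. Between B3LYP/def2-SVP and B3LYP-D3(BJ)/def2-SVP the class's median move is small, -0.3 kcal/mol: on a next step of this class computed alike it is the allowance that counts: 0.7 kcal/mol around the barrier at B3LYP/def2-SVP with the median added, as in eight of ten or more of these steps. For this step the sum is 70.5 kcal/mol and the barrier at B3LYP-D3(BJ)/def2-SVP 70.9 kcal/mol: 0.4 kcal/mol apart, within the allowance; taken as it is, the barrier at B3LYP/def2-SVP misses that at B3LYP-D3(BJ)/def2-SVP by 0.1 kcal/mol; this step is one of the 96 steps counted.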